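Put the reactant on the board, `[CH2:2]=[C:7]([CH-:4][N+:6]#[C:8]c1cccnc1)OC`, and read off the groups around the reacting atoms. C7 carries a methoxy group and stands in a double bond to C2, a methylene end. C7 is also joined to C4, a carbon with one hydrogen and a formal negative charge. Next to C4 you find N6, which has a formal positive charge, and N6 is triple-bonded to C8. C8 carries the pyridine ring, and that ring is the one substituent on C8. So you have a chain of five atoms, C2, C7, C4, N6 and C8, with the methylene carbon at one end and the pyridine-bearing carbon at the other.

Now you can see both sides of the step as drawn: `CO[C:7](=[CH2:2])[CH-:4][N+:6]#[C:8]c1cccnc1>>CO[C:7]1=[CH:4][N:6]=[C:8](c2cccnc2)[CH2:2]1`. As drawn, from left to right, this step is a 1,5-electrocyclisation of a C-vinyl nitrile ylide.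

Compare the two sides and list what must change. C8-C2 forms, and that new bond joins the two ends of your chain. Count the atoms of the ring in the product, `CO[C:7]1=[CH:4][N:6]=[C:8](c2cccnc2)[CH2:2]1`, and you find a five-membered ring. C7-C2 drops to a single bond, and C4-C7 rises to a double bond. C8-N6, drawn triple in the reactant, is drawn double in the product. The methoxy group stays on C7, and the pyridine ring stays on C8.

You need two conventions for the walk along the path. Bond orders are Wiberg bond orders in the IAO basis. The setting, unless another is named: electronic energy, B3LYP-D3(BJ)/def2-SVP, the gas phase, with a barrier measured from the minimum at the reactant end of the path. The path has a single stage.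

Walk along the path from the reactant end. The bond to watch is C8-C2, and the point at 25% of the stretch of the path in which the bonds change has an electronic energy at B3LYP-D3(BJ)/def2-SVP in the gas phase of 12.0 kcal/mol above the minimum at the reactant end of the path, with 2.49 Å for C8-C2 (bond order 0.25).

Where does the transition state lie? The transition state comes at 30% of the stretch of the path in which the bonds change.

How high is the barrier? The calculation finds a barrier of 12.2 kcal/mol in electronic energy above the minimum at the reactant end of the path at B3LYP-D3(BJ)/def2-SVP in the gas phase. Beside it the calculation has a barrier of 11.1 kcal/mol in electronic energy above the minimum at the reactant end of the path at ωB97M-V/def2-TZVP//B3LYP-D3(BJ)/def2-SVP in the gas phase.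

Is this transition state early or late? Early or late is judged here by the bond order: the forming bond has come 25% of its way at the transition state (early under 40%, late over 60%), which makes it early; the place on the way, in per cent of the stretch, is a second measure.

Where does C8-C2 reach the middle of its change? C8-C2 reaches half of its change at 50% of the stretch of the path in which the bonds change.

Now take C8-C2 once more: the point at 99% of the stretch of the path in which the bonds change has an electronic energy at B3LYP-D3(BJ)/def2-SVP in the gas phase of 22.9 kcal/mol below the minimum at the reactant end of the path, with 1.65 Å for C8-C2 (bond order 0.95). The point at 99% of that stretch is not the path's end: its energy stands 16.2 kcal/mol above the minimum at the product end of the path. The calculation gives a reaction energy of -39.1 kcal/mol in electronic energy between the minima at the two ends of the path at B3LYP-D3(BJ)/def2-SVP in the gas phase.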